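The bonds to be made and broken are read off the labelled reaction `Fc1cccc([C:4]#[N+:5][S-:7])c1.CC(C)(C)[C:1]#[CH:2]>>CC(C)(C)[c:1]1[s:7][n:5][c:4](-c2cccc(F)c2)[cH:2]1`. The step drawn here, read from left to right, is a 1,3-dipolar cycloaddition of a nitrile sulfide to an alkyne. Two bonds form, C4-C2 and S7-C1, and the drawing marks no bond as broken outright. On the left stand two separate molecules. The nitrile sulfide `Fc1cccc([C:4]#[N+:5][S-:7])c1` has a chain of three atoms, C4, N5 and S7, with a triple bond at C4-N5, a formal positive charge on N5 and a formal negative charge on S7. Its C4 carries a phenyl ring with a fluorine atom in the meta position relative to C4. The alkyne `CC(C)(C)[C:1]#[CH:2]` has its triple bond at C2-C1; C1 carries a tert-butyl group and C2 carries a hydrogen atom, which makes this a terminal alkyne. On the right stands one molecule, the isothiazole `CC(C)(C)[c:1]1[s:7][n:5][c:4](-c2cccc(F)c2)[cH:2]1`. This product is a five-membered ring of three carbons, one nitrogen and one sulfur, and it has no formal charges. The new bond C4-C2 joins the aryl-bearing carbon of the nitrile sulfide to the hydrogen-bearing carbon of the alkyne. The new bond S7-C1 joins the sulfur to the carbon with the tert-butyl group. In the ring, C2 lies between the two substituted carbons, C1 and C4, and it is the one ring atom with a hydrogen. In the product, C4-N5 and C2-C1 are ring bonds. The geometries come from B3LYP-D3(BJ)/def2-SVP and stay the same at both levels; by reaction energy is meant the difference between the separate, relaxed molecules of the two sides; the comparison is of electronic energies in the gas phase. For this step the calculation gives a reaction energy of -81.8 kcal/mol at B3LYP-D3(BJ)/def2-SVP and of -87.5 kcal/mol at ωB97M-V/def2-TZVP; the shift is -5.7 kcal/mol. Over 396 counted steps of this class, the median shift is -6.5 kcal/mol, with eight of ten between -8.3 kcal/mol and -4.7 kcal/mol; among those counted, this step lies inside that span. For a further step in this class, take 6.5 kcal/mol off the value at B3LYP-D3(BJ)/def2-SVP, and the result estimates its reaction energy at ωB97M-V/def2-TZVP, give or take 1.8 kcal/mol, as far as that span reaches from the median; that margin is on the change of level alone. For this step the rule yields -81.8 kcal/mol less 6.5 kcal/mol, that is -88.3 kcal/mol, against -87.5 kcal/mol at ωB97M-V/def2-TZVP; the difference, 0.8 kcal/mol, is inside the margin.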